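`C[C@:1]1(Cl)[CH:5]=[CH:3][O:2]1`

Start with what is drawn. Both reactants are four-membered rings of C1, C5, C3 and O2, with a double bond between C3 and C5 and with O2 bridging C3 and C1. Here is the chloro member, `C[C@:1]1(Cl)[CH:5]=[CH:3][O:2]1`, and here the tert-butyl member, `CC(C)(C)[C@:1]1(C)[CH:5]=[CH:3][O:2]1`. C1 carries a methyl group in both. The second group on C1 is the one change: chlorine in one member, tert-butyl in the other. It stands directly on an atom that loses a bond.

With labels, the chloro step is `C[C@:1]1(Cl)[CH:5]=[CH:3][O:2]1>>C/[C:1](Cl)=[CH:5]\[CH:3]=[O:2]` and the tert-butyl step is `CC(C)(C)[C@:1]1(C)[CH:5]=[CH:3][O:2]1>>CC(C)(C)/[C:1](C)=[CH:5]/[CH:3]=[O:2]`. O2-C1 breaks. O2-C3 rises to a double bond, C5-C1 rises to a double bond, and C3-C5 drops to a single bond. The ring is gone at the end, and O2 is a carbonyl oxygen on C3.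

From the structures alone, the forecaster reasoned that a group with lone pairs on C1 could donate into the orbital developing as O2-C1 breaks. The forecaster thought that the two heteroatoms on C1 would also weaken O2-C1 in the reactant. The forecaster judged that a tert-butyl group would offer no such donation and would gain only a little as the ring opens. The forecaster concluded that the chloro member would have the lower barrier, and it guessed a size for the gap.

Unless something else is named, an energy here is an electronic energy at ωB97M-V/def2-TZVP on geometries from B3LYP-D3(BJ)/def2-SVP in the gas phase, and a barrier is counted from the reactant at its lowest located minimum. The blind forecast that the chloro member would have the lower barrier holds: the barrier in electronic energy above the reactant at its lowest located minimum at ωB97M-V/def2-TZVP//B3LYP-D3(BJ)/def2-SVP in the gas phase for the tert-butyl member, 27.5 kcal/mol, is higher than that for the chloro member, 24.5 kcal/mol. On the size, the blind forecast of 5.0 kcal/mol for the gap by which the chloro member would lie below the other, both barriers taken in electronic energy above the reactant at its lowest located minimum at ωB97M-V/def2-TZVP//B3LYP-D3(BJ)/def2-SVP in the gas phase, came out 2.0 kcal/mol too large, which counts as a hit.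

In the calculation, the barrier in electronic energy above the reactant at its lowest located minimum at ωB97M-V/def2-TZVP//B3LYP-D3(BJ)/def2-SVP in the gas phase of the chloro member lies 3.0 kcal/mol below that of the tert-butyl member. At the level of the geometries, the barrier in electronic energy above the reactant at its lowest located minimum at B3LYP-D3(BJ)/def2-SVP in the gas phase for the chloro member, 20.2 kcal/mol, is lower than that for the tert-butyl member, 23.9 kcal/mol.

Now each transition state. Bond orders are Wiberg bond orders in the IAO basis, at B3LYP-D3(BJ)/def2-SVP. The transition state is central in both members. The swapped group sits on C1, and the bond to look at is O2-C1. In the optimised structures, O2-C1 at the transition state of the chloro member, 2.02 Å, is shorter than that bond at the transition state of the tert-butyl member, 2.10 Å.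

Now the end of the step. The reaction energy in electronic energy between the separate, relaxed molecules of the two sides at ωB97M-V/def2-TZVP//B3LYP-D3(BJ)/def2-SVP in the gas phase for the chloro member, -23.3 kcal/mol, is lower than that for the tert-butyl member, -21.0 kcal/mol.

Does the O2-C1 distance at the transition state go along with the barrier here?

In this pair the lower barrier in electronic energy above the reactant at its lowest located minimum at ωB97M-V/def2-TZVP//B3LYP-D3(BJ)/def2-SVP in the gas phase goes with the shorter O2-C1 distance at the transition state.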